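`C[C:9]1=[CH:1][C:4](=O)[C@H:2]1OC(F)(F)F`

A methyl group sits on C9, a carbonyl oxygen on C4 and a trifluoromethoxy group on C2, while C1 and C2 each carry one hydrogen. The ring of the reactant has four members, and it holds a double bond between C9 and C1. The reaction as drawn is `C[C:9]1=[CH:1][C:4](=O)[C@H:2]1OC(F)(F)F>>C/[C:9]([CH:1]=[C:4]=O)=[CH:2]\OC(F)(F)F`. 

As drawn, from left to right, this step is an electrocyclic ring opening of a cyclobutenone to a vinylketene.

Which bonds change? C4-C2 breaks. C1-C9 drops to a single bond. C9-C2 rises to a double bond, and C4-C1 rises to a double bond as well. The ring is gone on the right-hand side, and the methyl group stays on C9.

What should the path look like? The forecaster reasoned that a pericyclic four-electron opening would run in a single stage through one transition state. The forecaster judged that trading a conjugated enone for a ketene should leave the step roughly thermoneutral. That balance should place the transition state near the middle of the path. The forecaster expected the trifluoromethyl group to mute any help from the oxygen on C2. That weak help would leave the barrier close to that of a typical cyclobutenone opening.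

The path can now be followed from the reactant end. Barriers are counted from the minimum at the reactant end of the path; unless something else is named they are given in electronic energy, in the gas phase, at B3LYP-D3(BJ)/def2-SVP. Charges are IAO charges and bond orders are Wiberg bond orders in the IAO basis. The bond to watch is C4-C2. 24% into the stretch of the path in which the bonds change, the electronic energy at B3LYP-D3(BJ)/def2-SVP in the gas phase stands at 12.0 kcal/mol above the minimum at the reactant end of the path; C4-C2 is 1.72 Å long (bond order 0.80).

Where does the transition state lie? The transition state comes at 63% of the stretch of the path in which the bonds change. The blind forecast that the transition state would be central holds: judged by how far the bond changes have come, the transition state is central.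

How high does the path reach? For the transition state the calculation finds a barrier in electronic energy above the minimum at the reactant end of the path at B3LYP-D3(BJ)/def2-SVP in the gas phase that comes to 22.7 kcal/mol. Beside it stands a barrier in electronic energy above the minimum at the reactant end of the path at ωB97M-V/def2-TZVP//B3LYP-D3(BJ)/def2-SVP in the gas phase that comes to 25.7 kcal/mol. The blind forecast of 28.0 kcal/mol for the barrier in electronic energy above the minimum at the reactant end of the path at B3LYP-D3(BJ)/def2-SVP in the gas phase was 5.3 kcal/mol too high.

In how many stages does the path run? The blind forecast that the path would run in one stage holds: the path runs in one stage.

Past the transition state, the bond to read is C4-C2 again. 96% into the stretch of the path in which the bonds change, the electronic energy at B3LYP-D3(BJ)/def2-SVP in the gas phase stands at 12.0 kcal/mol above the minimum at the reactant end of the path; C4-C2 is 2.46 Å long (bond order 0.10). The point at 96% of that stretch is not the path's end: its energy stands 13.0 kcal/mol above the minimum at the product end of the path. The step has a reaction energy of -1.0 kcal/mol in electronic energy between the minima at the two ends of the path at B3LYP-D3(BJ)/def2-SVP in the gas phase.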